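Groups on the reacting atoms, straight from the drawing of the step: `C[C:8]1=[C:2](C)[C@H:1](c2ccco2)[C:6]1=O>>C[C:8](/[C:2](C)=[CH:1]\c1ccco1)=[C:6]=O`. As drawn, from left to right, this step is an electrocyclic ring opening of a cyclobutenone to a vinylketene.

The reactant is a ring of four carbons with a carbonyl oxygen, two methyl groups and a furan ring on it. Going round the ring, C8 bears one methyl group and is double-bonded to C2, which bears the other methyl group. C2 is singly bonded to C1, the one ring carbon with a hydrogen. C1 also carries the furan ring, attached through the furan carbon next to the furan oxygen, and it is the stereocentre of the molecule. C6 is the carbonyl carbon, singly bonded to C1 and to C8. So each alkene carbon has a methyl group, and the carbon holding the furan ring stands right beside the carbonyl carbon.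

Four bonds change, all among these four ring atoms. C6-C1 breaks, and the ring opens there. C6-C8 rises to a double bond. C2-C1 rises to a double bond. C8-C2 drops to a single bond. This is the whole list of changes: the step forms no bond between atoms that were apart, and the carbonyl oxygen, the methyl groups and the furan ring stay attached to the carbons they started on.

New in the product is a ketene at C6, which now bears only C8 and its oxygen, each by a double bond, and an alkene between C2 and C1, drawn with C8 and the furan ring on one side. C1 now bears its hydrogen, the furan ring and C2, and the stereocentre is gone. The furan ring is the one ring left. Reactant and product are isomers.

B3LYP-D3(BJ)/def2-SVP for energies, geometries and harmonic frequencies alike, an ideal gas at 298.15 K and 1 atm; in this class one molecule passes through the saddle point, and barriers count from the minimum at the reactant end of the path. A Gibbs free energy of activation adds to the electronic barrier the changes in zero-point energy, thermal enthalpy and, times minus the temperature, entropy. This reaction's barrier: 26.7 kcal/mol in electronic energy, 25.1 kcal/mol in free energy; the correction is -1.6 kcal/mol. Over 96 counted reactions of the class: a median of -1.4 kcal/mol, -2.0 kcal/mol to -1.0 kcal/mol for four in five; here it lies inside that range. A margin of 0.6 kcal/mol around the electronic barrier less 1.4 kcal/mol took in at least four in five of these reactions: keep it for a further reaction. Here: 25.3 kcal/mol with the median correction, 25.1 kcal/mol by the calculation: 0.2 kcal/mol apart, inside the margin.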